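`Fc1ccccc1[C@@H:4]1[CH2:1][C:7](C(F)(F)F)=[N:5]1>>Fc1ccccc1/[CH:4]=[N:5]/[C:7](C(F)(F)F)=[CH2:1]`

`CCC(=O)[C@H:4]1[CH2:1][C:7](C(F)(F)F)=[N:5]1>>CCC(=O)/[CH:4]=[N:5]/[C:7](C(F)(F)F)=[CH2:1]`

Read from left to right, both reactions drawn here are of one class: each is a four-electron ring opening of a 1-azetine.

The single change between the two structures stands on C4. The 2-fluorophenyl member carries a benzene ring there, with a fluorine on the ring carbon next to the point of attachment; the propanoyl member carries a propanoyl group, joined to C4 through its carbonyl carbon, and an ethyl group stands on that carbonyl carbon. Each reactant is a four-membered ring of three carbons and one nitrogen, with one double bond in the ring. The ring runs from C4 to C1, on to C7 and N5, and back to C4. C4 bears a hydrogen and the varied group and is a stereocentre, C1 is a methylene carbon, and C7 carries the trifluoromethyl group and is joined to N5 by the double bond. In both reactions C1-C4 breaks, and no bond forms between atoms that were unconnected in the reactant. C1-C7 rises to a double bond, N5-C4 rises to a double bond, and C7-N5 drops to a single bond. The varied group therefore sits directly on a reacting atom: C4 is one end of the bond that breaks. Each product is an open chain in which the methylene end C1 and N5 are both bonded to C7, and C4 remains bonded to N5 alone within that chain.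

The barriers are told in electronic energy, all of them at B3LYP-D3(BJ)/def2-SVP; for either member a barrier is the height above the reactant at its lowest located minimum; no lower barrier is named where the two lie within 1.0 kcal/mol; the geometries come from the gas phase for both media.

In the gas phase the calculation gives 26.7 kcal/mol for the 2-fluorophenyl member and 31.7 kcal/mol for the propanoyl member, a gap of 5.0 kcal/mol with the 2-fluorophenyl member as the lower.

For the 2-fluorophenyl member the barrier in a conductor-like polarizable continuum model of toluene is 26.6 kcal/mol, for the propanoyl member it is 31.6 kcal/mol, a gap of 5.0 kcal/mol with the 2-fluorophenyl member as the lower.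

From the gas phase to the conductor-like model of toluene the 2-fluorophenyl member's barrier moves by -0.1 kcal/mol and the propanoyl member's by -0.1 kcal/mol; the gap, the propanoyl member's barrier less the 2-fluorophenyl member's, stays at +5.0 kcal/mol: no move, to the tenth.

With 399 pairs of 336 reactions of this class counted, by size, the median move is 0.2 kcal/mol for a barrier and 0.2 kcal/mol for a gap, and eight gaps of ten move by 0.5 kcal/mol or less; counted over the 266 pairs whose gap is called in the gas phase: the same order in the conductor-like model of toluene in 256, the other order in none, too close to call in 10; the count holds this pair too.

Should a further pair of this class come up, the gap in the gas phase carries over to the conductor-like model of toluene as it is, within 0.5 kcal/mol in eight cases of ten; a barrier by itself moves by 0.2 kcal/mol in the median, no further than a gap (0.2 kcal/mol); the 0.5 kcal/mol comes from the spread of the gaps' moves and holds nothing of the error of the continuum model.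

This pair's gap moves by 0.0 kcal/mol, within the 0.5 kcal/mol that eight of ten keep; the 2-fluorophenyl member has the lower barrier in the gas phase and in the conductor-like model of toluene alike: the order holds.

How often such an estimate holds was counted on some computed cases of the class; for further cases it may hold less often.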